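Which groups sit on or next to the reacting atoms? The drawing of the step answers that: `O=C1CC[N+:2](=[CH2:6])[N-:4]1.CC[C:7]#[C:5]C>>CC[C:7]1=[C:5](C)[N:4]2C(=O)CC[N:2]2[CH2:6]1`

The step drawn here, read from left to right, is a 1,3-dipolar cycloaddition of an azomethine imine to an alkyne.

What does the ring molecule `[CH2:6]=[N+:2]1CCC(=O)[N-:4]1` carry? Its five-membered ring holds N2, N4, a carbonyl carbon and two methylene groups. N4 has the formal negative charge and is bonded to the carbonyl carbon. N2 has the formal positive charge and a double bond to C6, a methylene carbon outside the ring.

What does `C[C:5]#[C:7]CC` carry? Its triple bond joins C5 and C7; C5 bears a methyl group and C7 an ethyl group.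

Which bonds change? Two bonds form. C6-C7 joins the methylene carbon to the ethyl-bearing carbon, and N4-C5 joins the anionic nitrogen to the methyl-bearing carbon. C6-N2 drops to a single bond, and C7-C5 drops to a double bond.

What does the product `CC[C:7]1=[C:5](C)[N:4]2C(=O)CC[N:2]2[CH2:6]1` contain? It has a new five-membered ring, made of N2, N4, C5, C7 and C6 in turn, fused to the old ring through the two nitrogen atoms. It carries no formal charge as drawn.

Every barrier is taken from the separated molecules; every structure stays as optimised in the gas phase; a solvent model changes the energy alone; the level is B3LYP-D3(BJ)/def2-SVP throughout, and the kind of energy is electronic.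

For this step the calculation gives a barrier of 6.1 kcal/mol in the gas phase and of 8.9 kcal/mol in a conductor-like polarizable continuum model of toluene, and the shift is +2.8 kcal/mol.

Taking the 187 counted steps of the class together, eight of ten shifts lie from +1.0 kcal/mol to +3.0 kcal/mol, around a median of +1.7 kcal/mol; this step belongs to those counted and lies within that span.

Should a further step of the class come up, the barrier in the conductor-like model of toluene is estimated as the one in the gas phase plus 1.7 kcal/mol, plus or minus 1.3 kcal/mol (so far does the span reach from its median); what the margin covers is the shift's spread among the counted steps, not a model's error; at 1.3 kcal/mol the margin is over half of the median's 1.7 kcal/mol: the rule says which way the barrier shifts rather than how far.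

This step's barrier by the rule is 6.1 kcal/mol plus 1.7 kcal/mol, which is 7.8 kcal/mol; the calculation in the conductor-like model of toluene gives 8.9 kcal/mol, a distance of 1.1 kcal/mol, inside the margin; the barrier in the gas phase, left as it is, lies 2.8 kcal/mol from the value computed in the conductor-like model of toluene.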